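`C/[CH:3]=[CH:5]/[CH2:4][O:9]/[CH:2]=[CH:7]/C(F)(F)F`

The bond C7-C3 has to be made and the bond O9-C4 has to be broken in `C/[CH:3]=[CH:5]/[CH2:4][O:9]/[CH:2]=[CH:7]/C(F)(F)F>>C[C@H:3]([CH:5]=[CH2:4])[C@@H:7](C(F)(F)F)[CH:2]=[O:9]`. One bond forms, one bond breaks, and both sides of the arrow hold the same atoms, so this step is a rearrangement of a single molecule.

Which atoms lie between the two bonds? Reading along the reactant, the methyl group stands on C3, C3 is double-bonded to C5, and C5 is joined to the methylene carbon C4. C4 is bonded to the ether oxygen O9. On the far side of that oxygen, O9 is joined to C2, C2 is double-bonded to C7, and C7 carries the trifluoromethyl group. The chain C3, C5, C4, O9, C2, C7 therefore counts six atoms, and its two ends are both alkene carbons.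

What happens to the remaining bonds of that chain? C2-O9 rises to a double bond, which makes C2 an aldehyde carbon. C4-C5 rises to a double bond, which makes C5 and C4 a vinyl group with a methylene end. C7-C2 drops to a single bond, and C5-C3 drops to a single bond.

What does the product look like? C3 now bears the methyl group, one hydrogen and the vinyl group. C7 bears the trifluoromethyl group, one hydrogen and the aldehyde carbon C2. The new bond C7-C3 joins these two carbons, and both are stereocentres as drawn. The methyl group stays on C3 and the trifluoromethyl group stays on C7 across the whole step.

What shape do the reacting atoms take on the way? In the calculation, C3, C5, C4, O9, C2 and C7 form a ring of six atoms at the saddle point, and that ring is a boat.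

How high is the barrier to this rearrangement?

No structure was relaxed in a solvent: each number there rests on single points at the gas-phase geometries and is set against the gas phase; energies are electronic, at B3LYP-D3(BJ)/def2-SVP, the barrier counted from the minimum at the reactant end of the path; 0.5 kcal/mol or less counts as about the same. The calculation gives this step a barrier of 29.9 kcal/mol in the gas phase. Acetonitrile lowers the barrier by 1.5 kcal/mol in the conductor-like model and lowers it by 1.2 kcal/mol in SMD. Toluene lowers the barrier by 0.8 kcal/mol in the conductor-like model and lowers it by 0.5 kcal/mol in SMD: the second counts as about the same as in the gas phase. Acetonitrile leaves the barrier 0.7 kcal/mol below where toluene leaves it, both in the conductor-like model.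

By charge is meant the IAO charge. The labelled atoms are the six chain atoms C3, C5, C4, O9, C2 and C7 as drawn: at them C7-C3 forms, O9-C4 breaks, C2-O9 and C4-C5 rise to double bonds, and C7-C2 and C5-C3 drop to single bonds. The labelled atoms bear 0.16 e more charge, whatever its sign, at the transition state than at the reactant end of the path. Take 100 steps computed alike whose labelled atoms bear over 0.10 e more charge, signs aside, at the transition state: acetonitrile in the conductor-like model lowers the barrier in 71 of them, leaves it about the same in 20 and raises it in 9; this step is among the 71 with the lower barrier; in SMD acetonitrile lowers this step's barrier.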